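`C[C@H:5]1[CH:7]=[C:9](c2cccc(C#N)c2)[CH2:8][S:3]1(=O)=O>>C/[CH:5]=[CH:7]/[C:9](c1cccc(C#N)c1)=[CH2:8].O=[S:3]=O`

`CC(=O)OC[C:9]1=[CH:7][C@H:5](C)[S:3](=O)(=O)[CH2:8]1>>CC(=O)OC[C:9](/[CH:7]=[CH:5]/C)=[CH2:8].O=[S:3]=O`

Taken from left to right as drawn, each of the two reactions is a cheletropic loss of sulfur dioxide from a 3-sulfolene to a diene.

What the 3-cyanophenyl member and the acetoxymethyl member have in common is the ring on the left-hand side: five atoms, S3, C5, C7, C9 and C8 in that sequence, closed by the bond between C8 and S3. S3 carries two oxygen atoms, C5 carries a methyl group, and C7-C9 is drawn as a double bond. The right-hand side of each reaction holds two separate molecules: an open-chain diene and sulfur dioxide, which is S3 with its two oxygen atoms. Two bonds break, C5-S3 and C8-S3, and the ring is gone. In the diene, C5-C7 rises to a double bond, C9-C8 rises to a double bond, and C7-C9 drops to a single bond. The methyl group on C5 and the atom C9 are drawn trans across the C5-C7 double bond.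

The one group that is changed stands on C9, on both sides of each reaction. In the 3-cyanophenyl member it is a benzene ring joined to C9 through a ring carbon, with the cyano group at the meta position. In the acetoxymethyl member it is a methylene carbon joined to C9 and bearing the acetoxy oxygen. C9 is itself an atom whose bonds change, through C7-C9 and C9-C8. It holds neither of the two bonds to S3 that break; it stands next to C8, which loses its bond to S3, and next to C5's neighbour C7.

Right-hand side less left-hand side, taken between the separate, relaxed molecules of the two sides: that is either member's reaction energy; the reaction energies compared are electronic ones, from the single level B3LYP-D3(BJ)/def2-SVP; the structures of reactants and products were optimised once, in the gas phase, and both media use them; reaction energies are ranked with their signs, the more negative being the lower, and not ranked at 1.0 kcal/mol or less apart.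

In the gas phase the 3-cyanophenyl member shows a reaction energy of 9.2 kcal/mol, the acetoxymethyl member one of 8.8 kcal/mol: a difference of 0.4 kcal/mol, too close to call.

For the reaction energy in a conductor-like polarizable continuum model of acetonitrile the calculation returns 13.5 kcal/mol for the 3-cyanophenyl member and 12.1 kcal/mol for the acetoxymethyl member; the two differ by 1.4 kcal/mol, with the acetoxymethyl member the lower.

On paper, the acetoxymethyl member's reaction forwards and the 3-cyanophenyl member's backwards add up to an exchange, whose energy is the acetoxymethyl member's reaction energy less the 3-cyanophenyl member's.

Putting the conductor-like model of acetonitrile in place of the gas phase shifts the 3-cyanophenyl member's reaction energy by +4.3 kcal/mol and the acetoxymethyl member's by +3.3 kcal/mol: the difference goes from -0.4 kcal/mol to -1.4 kcal/mol, a change of 1.0 kcal/mol.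

For 365 counted pairs from 285 reactions of the class, the median shift of a reaction energy is 3.2 kcal/mol in size, the median change of a difference 0.5 kcal/mol; eight in ten differences change by 0.9 kcal/mol or less; a lower member is named in the gas phase in 269 pairs; in the conductor-like model of acetonitrile that member stays lower in 258, gives way in none, and the call is too close in 11; the pairs counted for the class include this pair.

For one more pair from the class, carry the difference in the gas phase over unchanged; eight times out of ten the difference in the conductor-like model of acetonitrile lies within 0.9 kcal/mol of that; in 258 of the 269 ranked pairs the lower member stays the same; one reaction energy alone shifts by 3.2 kcal/mol in the median, at least double the 0.5 kcal/mol of a difference; what is measured is the change of medium, not the error of the continuum model.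

Held against that rule, this pair's difference changes by 1.0 kcal/mol, outside the rule's 0.9 kcal/mol; no ranking can be given in the gas phase; in the conductor-like model of acetonitrile the acetoxymethyl member is the lower.

How often such an estimate holds was counted on some computed cases of the class; for further cases it may hold less often.

B3LYP-D3(BJ)/def2-SVP puts the gas-phase reaction energies too low: on the same geometries ωB97M-V/def2-TZVP gives +17.2 kcal/mol for the 3-cyanophenyl member and +17.7 kcal/mol for the acetoxymethyl member.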